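Start with what sits on and next to the atoms that matter in `C/C(C(F)F)=[C:4]1/[CH2:9][C:8](=O)[O:1]1`. C4 is a ring carbon with an exocyclic double bond to a carbon that bears a methyl group and a difluoromethyl group. The difluoromethyl carbon carries one hydrogen and two fluorines and stands two bonds from C4. Inside the ring, C4 has O1 on one side and C9 on the other. C9 is a methylene carbon with two hydrogens, lying between C4 and C8. C8 is the carbonyl carbon of the lactone, with its own doubly bonded oxygen, and it is singly bonded to O1. The ring has four atoms: O1, C4, C9 and C8. The whole step as drawn is `C/C(C(F)F)=[C:4]1/[CH2:9][C:8](=O)[O:1]1>>CC(C(F)F)=[C:4]=[O:1].O=[C:8]=[CH2:9]`. The step drawn here, read from left to right, is a [2+2] cycloreversion of a 4-alkylidene beta-lactone to two ketenes.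

Two bonds of the ring break: C9-C4 and C8-O1. These are opposite sides of the ring, so it splits into two fragments of two ring atoms each. The other two ring bonds remain: C9-C8 rises to a double bond, and O1-C4 rises to a double bond. The methyl and difluoromethyl groups stay on their carbon, and the exocyclic double bond to C4 stays in place. One fragment is `[CH2:9]=[C:8]=O`: C8 now bears its carbonyl oxygen and a double bond to C9, and C9 is a terminal methylene. The other fragment is `CC(=[C:4]=[O:1])C(F)F`: C4 now bears O1 as a doubly bonded oxygen.

Both barriers are electronic energies in the gas phase, counted from the reactant at its lowest located minimum, on geometries from B3LYP-D3(BJ)/def2-SVP. This step's barrier is 44.9 kcal/mol at B3LYP-D3(BJ)/def2-SVP and 45.8 kcal/mol at ωB97M-V/def2-TZVP: it moves by +0.9 kcal/mol. Of its class 54 steps are computed alike: for them that move has a median of +2.0 kcal/mol, and eight of ten lie between +0.8 kcal/mol and +3.5 kcal/mol: this step lies inside that span. Add the class's median to a barrier at B3LYP-D3(BJ)/def2-SVP: in eight of ten or more of these steps the sum lay within 1.5 kcal/mol of the barrier at ωB97M-V/def2-TZVP; on a next step of the class allow for as much. On this step itself 44.9 kcal/mol with the median added gives 46.9 kcal/mol, 1.1 kcal/mol from the 45.8 kcal/mol at ωB97M-V/def2-TZVP: within that allowance; taken as it is, the barrier at B3LYP-D3(BJ)/def2-SVP misses that at ωB97M-V/def2-TZVP by 0.9 kcal/mol; this step is one of the 54 steps counted.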